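Question: for the addition of `[H][H]` to `[H]/N=[O+]/[CH-]C`, how does the barrier depend on the level of theory at which it is evaluated?

Answer. Start from the structures as drawn. In `[H]/[N:1]=[O+:8]/[CH-:4]C` the three reacting heavy atoms form a chain: N1 carries one hydrogen and is drawn with a double bond to O8, O8 bears the formal positive charge, and C4 bears the formal negative charge together with a hydrogen and a methyl group. The second molecule is `[H][H]`, nothing but the Ha-Hb bond. The product `C[CH2:4][O:8][NH2:1]` has Hb on C4 and Ha on N1, and both formal charges are gone. Reading the two sides against each other, C4-Hb forms, N1-Ha forms, and Ha-Hb breaks. At the saddle point the reacting atoms N1, O8, C4, Hb and Ha make up a ring of five atoms. The saddle point and the minima on both sides were optimised at B3LYP-D3(BJ)/def2-SVP; every other level is a single point on those geometries.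

Two things are open. What does leaving the geometry's own level do to the barrier, and how high is the barrier at each level? For the convention, energies are given in electronic energy at B3LYP-D3(BJ)/def2-SVP in the gas phase, unless something else is named, and a barrier is counted from the separated molecules.

The shifts come before the barriers. Within the geometry's own level the dispersion term can be taken apart: at B3LYP-D3(BJ)/def2-SVP, in electronic energy, the D3(BJ) dispersion term lowers the barrier, counted from the separated molecules, by 2.4 kcal/mol. Next comes the change of level: going from B3LYP-D3(BJ)/def2-SVP to M06-2X/def2-TZVP//B3LYP-D3(BJ)/def2-SVP, in electronic energy in the gas phase, raises the barrier, counted from the separated molecules, by 4.0 kcal/mol.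

Now the barriers themselves, in the same order of levels: with the saddle point and the minima on both sides kept as optimised at B3LYP-D3(BJ)/def2-SVP, the barrier in electronic energy above the separated molecules in the gas phase comes to 6.9 kcal/mol at B3LYP-D3(BJ)/def2-SVP, 9.2 kcal/mol at B3LYP/def2-SVP and 10.9 kcal/mol at M06-2X/def2-TZVP.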